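We start at the board with the reaction as drawn, `[CH:9]#[N+:7][CH2-:5].FC(F)(F)[C:3]1=[CH:2]CCCC1>>FC(F)(F)[C@:3]12CCCC[C@H:2]1[CH2:5][N:7]=[CH:9]2`. Let us read the left side. One partner is `[CH:9]#[N+:7][CH2-:5]`, a chain of three heavy atoms with a methylene end at C5, a carbon carrying one hydrogen at C9, and the nitrogen N7 between them. The other partner is `FC(F)(F)[C:3]1=[CH:2]CCCC1`, a cyclohexene. Its trifluoromethyl group sits directly on C3, and C2 next door carries a hydrogen. Two bonds form, C9-C3 and C5-C2, C3-C2 drops to a single bond, and N7-C9 drops from a triple to a double bond. The product, `FC(F)(F)[C@@]12C=NC[C@@H]1CCCC2`, has a five-membered ring fused to the six-membered one.

The second member starts from `FC(F)[C:3]1=[CH:2]CCCC1`. One fluorine of the group on C3 is replaced by a hydrogen. That gives a difluoromethyl group, and the rest of the drawing stays the same. The changed group is attached to C3, an atom that takes one of the new bonds.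

From the structures alone, the forecaster reasoned that the reactivity of this ylide would depend on the pairing of its filled frontier orbital with the empty orbital of the alkene. It reasoned that any group pulling electron density out of the double bond would lower the barrier. The forecaster thought that the trifluoromethyl group would pull more strongly than the difluoromethyl group. It expected that stronger pull to lower the empty orbital of the alkene further and to polarize the double bond toward C2. The forecaster judged that any penalty at C3 from the extra fluorine would be outweighed by this electronic difference. The forecaster expected the trifluoromethyl member to have the lower barrier, and it guessed the size of the gap between these two similar groups.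

For the energies, the level is ωB97M-V/def2-TZVP//B3LYP-D3(BJ)/def2-SVP in the gas phase, the energies are given in electronic energy and a barrier is counted from the separated molecules, unless something else is named. The blind forecast that the trifluoromethyl member would have the lower barrier holds: the barrier in electronic energy above the separated molecules at ωB97M-V/def2-TZVP//B3LYP-D3(BJ)/def2-SVP in the gas phase for the difluoromethyl member, 10.4 kcal/mol, is higher than that for the trifluoromethyl member, 8.6 kcal/mol. For the margin itself, the blind forecast of 1.5 kcal/mol for the gap by which the trifluoromethyl member would lie below the other, both barriers taken in electronic energy above the separated molecules at ωB97M-V/def2-TZVP//B3LYP-D3(BJ)/def2-SVP in the gas phase, came out 0.3 kcal/mol too small, which counts as a hit. Going from the trifluoromethyl group to the difluoromethyl group on C3, the barrier in electronic energy above the separated molecules at ωB97M-V/def2-TZVP//B3LYP-D3(BJ)/def2-SVP in the gas phase of the difluoromethyl member lies 1.8 kcal/mol above that of the trifluoromethyl member.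

Before we go to the bonds, by bond order is meant the Wiberg bond order in the IAO basis, at B3LYP-D3(BJ)/def2-SVP. The group stands on C3. The bond to ask about next is C9-C3. The two members are about the same in the C9-C3 distance, the mean share of their change in bond order that the two forming bonds have made and the synchronicity, all at the transition state. At the saddle points we write down C9-C3 at 2.36 Å and C5-C2 at 2.45 Å at the transition state of the trifluoromethyl member, and C9-C3 at 2.34 Å and C5-C2 at 2.49 Å at the transition state of the difluoromethyl member.

Across the double bond sits C2, and the new bond there is C5-C2. C5-C2 at the transition state of the difluoromethyl member, 2.49 Å, is longer than that bond at the transition state of the trifluoromethyl member, 2.45 Å. Now we compare the two new bonds within each member. C5-C2 and C9-C3 are about equally far along at the transition state of the trifluoromethyl member, and at the transition state of the difluoromethyl member, C5-C2 and C9-C3 are about equally far along. As for the position on the path, the transition state is early in both members.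

The step ends at the fused product: the reaction energy in electronic energy between the separate, relaxed molecules of the two sides at ωB97M-V/def2-TZVP//B3LYP-D3(BJ)/def2-SVP in the gas phase for the difluoromethyl member, -72.6 kcal/mol, is higher than that for the trifluoromethyl member, -73.8 kcal/mol. We close on the barriers once more: the barrier in electronic energy above the separated molecules at B3LYP-D3(BJ)/def2-SVP in the gas phase for the difluoromethyl member, 7.1 kcal/mol, is higher than that for the trifluoromethyl member, 5.6 kcal/mol.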